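Your question was: which number is "the barrier" of this step, when one saddle point can be quoted in several ways?

Let us read the structures before any energy, with the reaction as drawn: `CC(C)(C)[C:7]([C+](C(F)(F)F)[CH:5]=[CH2:2])=[CH2:4]>>CC(C)(C)[C:7]1=C(C(F)(F)F)[CH+:5][CH2:2][CH2:4]1`. In the reactant, C7 carries a tert-butyl group and is double-bonded to the methylene end C4. C7 is also bonded to the carbon with the formal positive charge. That carbon bears a trifluoromethyl group and a vinyl unit, whose CH is C5 and whose methylene end is C2. So the methylene ends C2 and C4 belong to the two arms of the cation. C2-C4 forms as the new bond. In the same step C2-C5 drops to a single bond, C7-C4 drops to a single bond, and the bond from C7 to the carbon bearing the trifluoromethyl group rises to a double bond. The product as drawn holds a five-membered ring, with the positive charge on C5.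

As drawn, from left to right, this step is a 4 pi electrocyclic ring closure of a pentadienyl cation.

Two questions are now open. How high does the saddle point stand above the reactant? And what becomes of that number as each further term of the energy enters?

All the barriers below belong to one saddle point. We begin with the convention: unless something else is named, an energy here is an electronic energy at ωB97M-V/def2-TZVP on geometries from B3LYP-D3(BJ)/def2-SVP in the gas phase, and a barrier is counted from the reactant at its lowest located minimum. On that footing the step has a barrier in electronic energy above the reactant at its lowest located minimum at ωB97M-V/def2-TZVP//B3LYP-D3(BJ)/def2-SVP in the gas phase that comes to 0.5 kcal/mol.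

Now add the zero-point energy, and the step shows a barrier in electronic energy with zero-point energy above the reactant at its lowest located minimum at ωB97M-V/def2-TZVP//B3LYP-D3(BJ)/def2-SVP in the gas phase that comes to 0.4 kcal/mol. Going from electronic energy to electronic energy with zero-point energy at B3LYP-D3(BJ)/def2-SVP in the gas phase moves the barrier, counted from the reactant at its lowest located minimum, by 0.1 kcal/mol, which counts as about the same.

Enthalpy is the next kind of energy, and with it the step has a barrier in enthalpy above the reactant at its lowest located minimum at ωB97M-V/def2-TZVP//B3LYP-D3(BJ)/def2-SVP in the gas phase that comes to -0.1 kcal/mol. Going from electronic energy to enthalpy at B3LYP-D3(BJ)/def2-SVP in the gas phase moves the barrier, counted from the reactant at its lowest located minimum, by 0.6 kcal/mol, which counts as about the same.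

Free energy comes next, with every mode treated harmonically, and the step then has a barrier in free energy (harmonic, 1 atm) above the reactant at its lowest located minimum at ωB97M-V/def2-TZVP//B3LYP-D3(BJ)/def2-SVP in the gas phase that comes to 0.9 kcal/mol. Going from electronic energy to free energy (harmonic, 1 atm) at B3LYP-D3(BJ)/def2-SVP in the gas phase moves the barrier, counted from the reactant at its lowest located minimum, by 0.4 kcal/mol, which counts as about the same.

The low modes are the next choice. Treating them after Grimme gives the step a barrier in free energy (low modes after Grimme, 1 atm) above the reactant at its lowest located minimum at ωB97M-V/def2-TZVP//B3LYP-D3(BJ)/def2-SVP in the gas phase that comes to 0.9 kcal/mol.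

The standard state is the last choice on our way. The standard state of a free energy for a dissolved species is the fixed reference concentration at which that species is taken to be present. With the harmonic modes and that reference, the step has a barrier in free energy (harmonic, 1 M) above the reactant at its lowest located minimum at ωB97M-V/def2-TZVP//B3LYP-D3(BJ)/def2-SVP in the gas phase that comes to 0.9 kcal/mol. With the Grimme treatment and the same reference, the step has a barrier in free energy (low modes after Grimme, 1 M) above the reactant at its lowest located minimum at ωB97M-V/def2-TZVP//B3LYP-D3(BJ)/def2-SVP in the gas phase that comes to 0.9 kcal/mol.

Where does the step lead, once the ring has closed?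

The step has a reaction energy in electronic energy between the minima at the two ends of the path at B3LYP-D3(BJ)/def2-SVP in the gas phase that comes to -38.8 kcal/mol.

It also has a reaction energy in electronic energy between the minima at the two ends of the path at ωB97M-V/def2-TZVP//B3LYP-D3(BJ)/def2-SVP in the gas phase that comes to -42.0 kcal/mol.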